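Student: When somebody quotes "the barrier" of this rearrangement, which number is meant?

Let us begin with the molecule, `CN(C)[C:6]([O:3][C@H:8](Cl)[CH:2]=[CH2:9])=[CH2:7]`. The oxygen O3 links two carbons. One is C6, which carries a dimethylamino group and a double bond to the methylene end C7. The other is C8, which carries a chlorine and the vinyl group made of C2 and C9. In the product `CN(C)[C:6](=[O:3])[CH2:7][CH2:9]/[CH:2]=[CH:8]\Cl` the new bond C7-C9 forms and O3-C8 breaks. C6-O3 rises to a double bond, and so does C8-C2. C7-C6 drops to a single bond, and so does C2-C9. At the transition state the reacting atoms form a ring of six atoms in a chair shape.

How high is the climb to that saddle point? And does the answer depend on how the energy is counted? A convention comes ahead of any value: the level is ωB97M-V/def2-TZVP//B3LYP-D3(BJ)/def2-SVP in the gas phase and the energies are given in electronic energy, unless something else is named; a barrier is counted from the reactant at its lowest located minimum. Under that convention the rearrangement has a barrier in electronic energy above the reactant at its lowest located minimum at ωB97M-V/def2-TZVP//B3LYP-D3(BJ)/def2-SVP in the gas phase that comes to 29.8 kcal/mol.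

Now keep the saddle point and change the kind of energy. Zero-point energy is the vibrational energy that a molecule keeps even in its lowest vibrational state. With it included, the calculation finds a barrier in electronic energy with zero-point energy above the reactant at its lowest located minimum at ωB97M-V/def2-TZVP//B3LYP-D3(BJ)/def2-SVP in the gas phase that comes to 28.8 kcal/mol. The thermal terms come next, and going from electronic energy to enthalpy at B3LYP-D3(BJ)/def2-SVP in the gas phase lowers the barrier, counted from the reactant at its lowest located minimum, by 1.4 kcal/mol. What does the free energy do? Here going from electronic energy to free energy (harmonic, 1 atm) at B3LYP-D3(BJ)/def2-SVP in the gas phase moves the barrier, counted from the reactant at its lowest located minimum, by 0.1 kcal/mol, which counts as about the same. The low modes can be treated in another way, which leads to a barrier in free energy (low modes after Grimme, 1 atm) above the reactant at its lowest located minimum at ωB97M-V/def2-TZVP//B3LYP-D3(BJ)/def2-SVP in the gas phase that comes to 29.4 kcal/mol.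

Next, keep the geometries and change the level of theory. Side by side, with the saddle point and the minima on both sides kept as optimised at B3LYP-D3(BJ)/def2-SVP, the barrier in electronic energy above the reactant at its lowest located minimum in the gas phase comes to 24.4 kcal/mol at B3LYP-D3(BJ)/def2-SVP, 29.7 kcal/mol at M06-2X/def2-TZVP, 29.8 kcal/mol at ωB97X-D/def2-SVP and 29.8 kcal/mol at ωB97M-V/def2-TZVP. Set against the level of the geometry itself, going from B3LYP-D3(BJ)/def2-SVP to M06-2X/def2-TZVP//B3LYP-D3(BJ)/def2-SVP, in electronic energy in the gas phase, raises the barrier, counted from the reactant at its lowest located minimum, by 5.3 kcal/mol. Likewise, going from B3LYP-D3(BJ)/def2-SVP to ωB97X-D/def2-SVP//B3LYP-D3(BJ)/def2-SVP, in electronic energy in the gas phase, raises the barrier, counted from the reactant at its lowest located minimum, by 5.4 kcal/mol.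

One choice remains from the kinds of energy, the standard state. For the other standard state the same saddle point shows a barrier in free energy (harmonic, 1 M) above the reactant at its lowest located minimum at ωB97M-V/def2-TZVP//B3LYP-D3(BJ)/def2-SVP in the gas phase that comes to 29.8 kcal/mol.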